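`Cl[C:7]#[N+:4][O-:9].C=CC(=O)[CH:8]=[CH2:5]`

The chlorine sits on C7, the carbon of `[O-:9][N+:4]#[C:7]Cl`. C7 is joined to N4, and N4 is joined to O9. O9 bears the formal negative charge and N4 the formal positive one. In `C=CC(=O)[CH:8]=[CH2:5]` two vinyl arms flank one carbonyl group. The arm that reacts has the carbonyl group on C8 and ends in the methylene carbon C5.

Which end of the dipole meets which end of the alkene? On the substituted carbon at oxygen path, C7-C5 and O9-C8 form, as in `Cl[C:7]#[N+:4][O-:9].C=CC(=O)[CH:8]=[CH2:5]>>C=CC(=O)[C@H:8]1[O:9][N:4]=[C:7](Cl)[CH2:5]1`. On the substituted carbon at carbon path, C7-C8 and O9-C5 form, and the product is `C=CC(=O)[C@@H]1CON=C1Cl`. Each product holds a new ring of five atoms. Neither product has lost the second vinyl arm.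

The forecaster reasoned that two factors would pull in opposite directions. It reasoned that orbital matching would send O9 to the terminal C5. The forecaster argued that C7 with its chlorine would run up against the acyl group at C8. The forecaster thought that the chlorine would make the dipole a good acceptor toward C5. It judged that these terms would outweigh the orbital argument. The forecaster expected that the substituted carbon at oxygen path would have the lower barrier, and it guessed a figure for the gap.

What follows is electronic energy at ωB97M-V/def2-TZVP on geometries from B3LYP-D3(BJ)/def2-SVP in the gas phase wherever nothing else is named, with each barrier counted from the separated molecules. The blind forecast that the substituted carbon at oxygen path would have the lower barrier holds: the barrier in electronic energy above the separated molecules at ωB97M-V/def2-TZVP//B3LYP-D3(BJ)/def2-SVP in the gas phase on the substituted carbon at oxygen path, 5.2 kcal/mol, is lower than that on the substituted carbon at carbon path, 7.2 kcal/mol. On the size of the margin, the blind forecast of 1.5 kcal/mol for the gap by which the substituted carbon at oxygen path would lie below the other, both barriers taken in electronic energy above the separated molecules at ωB97M-V/def2-TZVP//B3LYP-D3(BJ)/def2-SVP in the gas phase, came out 0.5 kcal/mol too small, which counts as a hit.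

How far have the new bonds come at each transition state? In both transition states the carbonyl group is s-cis to the reacting double bond, and in each the reacting atoms form a ring of five atoms. Charges are IAO charges and bond orders are Wiberg bond orders in the IAO basis, at B3LYP-D3(BJ)/def2-SVP. Looking at the two new bonds in turn, C7-C5 has made 24% of its change in bond order at the transition state of the substituted carbon at oxygen path, and O9-C8 has made 15% of its change in bond order. Across the fork, C7-C8 has made 23% of its change in bond order at the transition state of the substituted carbon at carbon path, and O9-C5 has made 25% of its change in bond order. O9-C5 and C7-C8 are about equally far along at the transition state of the substituted carbon at carbon path. The transition state is early in both paths.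

Now the two barriers side by side. The substituted carbon at oxygen path is favoured over the substituted carbon at carbon path, of the paths computed, and the barrier in electronic energy above the separated molecules at ωB97M-V/def2-TZVP//B3LYP-D3(BJ)/def2-SVP in the gas phase of the substituted carbon at carbon path lies 2.0 kcal/mol above that of the substituted carbon at oxygen path.

What sets the two transition states apart in charge? On the atoms of the dipole, the two paths are about the same in the charge on C7 and the charge on O9, all at the transition state. The alkene carbons are the place to look next. The calculation has -0.25 e on C5 at the transition state of the substituted carbon at oxygen path and -0.17 e on C8. Across the fork the same two carbons carry -0.21 e on C8 at the transition state of the substituted carbon at carbon path and -0.20 e on C5.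

What of the two products? Between them, the reaction energy in electronic energy between the separate, relaxed molecules of the two sides at ωB97M-V/def2-TZVP//B3LYP-D3(BJ)/def2-SVP in the gas phase on the substituted carbon at carbon path, -57.5 kcal/mol, is higher than that on the substituted carbon at oxygen path, -60.6 kcal/mol.

A last look goes to the method behind the geometries, where the barrier in electronic energy above the separated molecules at B3LYP-D3(BJ)/def2-SVP in the gas phase on the substituted carbon at carbon path, 2.4 kcal/mol, is higher than that on the substituted carbon at oxygen path, 0.4 kcal/mol.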